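I read the ring partner first: `C[c:2]1c(=O)o[cH:3][cH:4][cH:7]1`. C2 carries the methyl group and sits next to the carbonyl carbon of the ester group. C3 carries a hydrogen and is bonded to the ring oxygen. C7 and C4 link C2 to C3 on the other side of the ring, each with one hydrogen.

Now the alkyne partner, here `c1csc([C:9]#[CH:5])c1`. C5 is its terminal carbon and carries a hydrogen. C9 carries the group that varies. That is the whole difference across the series.

The reaction as drawn is `C[c:2]1c(=O)o[cH:3][cH:4][cH:7]1.c1csc([C:9]#[CH:5])c1>>C[C@:2]12C(=O)O[C@H:3]([CH:4]=[CH:7]1)[CH:5]=[C:9]2c1cccs1`. Two bonds form, C2-C9 and C3-C5. I check the rest of the drawing. C2-C7 drops to a single bond, and C4-C3 drops to a single bond. C7-C4 rises to a double bond. The alkyne carbons C9 and C5 end up joined by a double bond. The ester group ends up as a bridge between C2 and C3. The methyl group and the varied group end up on neighbouring carbons.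

The other three partners are `[CH:5]#[C:9]OC` with the methoxy group, `[CH:5]#[C:9]SC` with the methylthio group and `[CH:5]#[C:9]C(F)(F)F` with the trifluoromethyl group. I sort them by the atom bonded to C9. Methoxy puts an oxygen there and methylthio a sulfur, each carrying a methyl group. The 2-thienyl and trifluoromethyl groups put a carbon there. In the 2-thienyl group that carbon belongs to a ring and has sulfur next to it. In the trifluoromethyl group it carries three fluorines. The varied group stands right on a reacting atom.

Before any number, I set out how a forecaster reasoned from these drawings. The forecaster mistook C3 for the electron-rich end of the diene and C2 for the electron-poor end, though the ring oxygen and the carbonyl group polarise the diene the other way round. From that mistaken premise it reasoned that an electrophilic terminal carbon on the alkyne would suit this pairing, and that a nucleophilic one would have to pay for sitting backwards. The trifluoromethyl group was expected to pull electron density out of the alkyne and leave C5 electron-poor. The forecaster expected the lowest barrier there. Sulfur in the methylthio group should donate through a lone pair. The forecaster argued that soft and polarisable sulfur would stabilise charge at C9 and ease the supposed mismatch. It judged that the methylthio member would come second. The forecaster thought that the 2-thienyl group would neither activate the alkyne strongly nor stabilise the forming bonds much. It judged that this member would come third. The methoxy group should make C5 strongly nucleophilic and C9 electron-poor. Oxygen would offer no soft polarisability in return. From the same premise about the diene, the forecaster concluded that this reversal would give the methoxy member the highest barrier.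

Now I need energies. I keep one convention throughout: barriers are counted from the separated molecules; unless something else is named they are given in electronic energy, in the gas phase, at ωB97M-V/def2-TZVP//B3LYP-D3(BJ)/def2-SVP. The blind forecast that the barriers would rise in the order the trifluoromethyl member, the methylthio member, the 2-thienyl member and the methoxy member holds as far as the calculation tells them apart: in rising order of the barrier in electronic energy above the separated molecules at ωB97M-V/def2-TZVP//B3LYP-D3(BJ)/def2-SVP in the gas phase: the trifluoromethyl member, 20.9 kcal/mol; the 2-thienyl member, 22.1 kcal/mol, and the methoxy member, 22.2 kcal/mol, and the methylthio member, 23.1 kcal/mol, about the same. I write down a range of 2.2 kcal/mol between the lowest and the highest value of the barrier in electronic energy above the separated molecules at ωB97M-V/def2-TZVP//B3LYP-D3(BJ)/def2-SVP in the gas phase in the series.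

What else moves from member to member? I try the reaction energy. In the calculation, in rising order of the reaction energy in electronic energy between the separate, relaxed molecules of the two sides at ωB97M-V/def2-TZVP//B3LYP-D3(BJ)/def2-SVP in the gas phase: the methoxy member, -48.9 kcal/mol; the trifluoromethyl member, -43.9 kcal/mol; the methylthio member, -36.9 kcal/mol, and the 2-thienyl member, -36.4 kcal/mol, about the same.

Next I go to the transition states and how far each bond has come, and the bond orders are of Wiberg's kind, in the IAO basis, at B3LYP-D3(BJ)/def2-SVP. The transition state is early in all four members. I take the bond at the group-bearing carbon, C2-C9: in rising order of the length of C2-C9 at the transition state: the trifluoromethyl member, 2.40 Å; the methoxy member, 2.44 Å; the methylthio member, 2.77 Å; the 2-thienyl member, 2.82 Å. How far has it come? In rising order of the share of its change in bond order that C2-C9 has made at the transition state: the 2-thienyl member, 15%, and the methylthio member, 17%, about the same; the methoxy member, 24%, and the trifluoromethyl member, 27%, about the same. Now the other forming bond, C3-C5. In rising order of the share of its change in bond order that C3-C5 has made at the transition state: the trifluoromethyl member, 37%, and the methoxy member, 38%, about the same; the methylthio member, 49%, and the 2-thienyl member, 50%, about the same.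

I look again at the two groups that hold sulfur. C3-C5 is further along than C2-C9 at the transition state of the 2-thienyl member. Likewise, at the transition state of the methylthio member, C3-C5 is further along than C2-C9. The optimised structures give C3-C5 at 1.93 Å at the transition state of the 2-thienyl member and C3-C5 at 1.95 Å at the transition state of the methylthio member. The two remaining structures give C3-C5 at 2.11 Å at the transition state of the methoxy member and C3-C5 at 2.14 Å at the transition state of the trifluoromethyl member.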